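`O=[C:5]=[CH:2]Cl.C1[CH:4]=[CH:7]1`

A chlorine atom sits on C2 and an oxygen on its neighbour C5 in the ketene, and a methylene group stands next to both C4 and C7, the alkene carbons of the other partner: `O=[C:5]=[CH:2]Cl.C1[CH:4]=[CH:7]1>>O=[C:5]1[C@@H:2](Cl)[C@@H:7]2C[C@H:4]12`.

The step drawn here, read from left to right, is a [2+2] cycloaddition of a ketene with an alkene to a cyclobutanone.

Which molecules stand on the two sides? On the left are chloroketene, `O=C=CCl`, and cyclopropene, `C1=CC1`. On the right stands one molecule, `O=C1[C@@H](Cl)[C@@H]2C[C@H]12`, a cyclobutanone that shares one edge with a three-membered ring.

Which bonds are new? C2-C7 forms, joining the carbon that bears chlorine to one alkene carbon. C5-C4 forms, joining the carbon that bears oxygen to the other alkene carbon.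

Which double bonds are gone? The ketene's C2-C5 drops to a single bond. The alkene's C4-C7 drops to a single bond.

What do the reacting atoms carry on the product side? C2, C4 and C7 are drawn as stereocentres, each with one hydrogen.

Energies, geometries and harmonic frequencies alike come from B3LYP-D3(BJ)/def2-SVP, gas phase; both reaction energies are taken between the separate, relaxed molecules of the two sides, the reactant side's energy being taken off the product side's; throughout this class two molecules become one. For this step the calculation gives a reaction energy of -60.0 kcal/mol in electronic energy and of -54.9 kcal/mol with zero-point energy: its correction is +5.1 kcal/mol.

Every vibration keeps some energy even at absolute zero, its zero-point energy; one molecule made from two has more vibrations than the two had together. Whatever the class, over 22,029 computed steps in which two molecules become one, the largest with 28 non-hydrogen atoms, the corrections centre on a median of +4.5 kcal/mol, with four in five between +3.4 kcal/mol and +5.6 kcal/mol; where no class is known, add 4.5 kcal/mol to the electronic reaction energy and keep a margin of 1.1 kcal/mol. That count is mostly of cycloadditions, though, and a whole class of any kind can lie outside its margin.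

Counting this class alone, 85 steps give a median correction of +4.1 kcal/mol, four in five between +3.5 kcal/mol and +5.0 kcal/mol; this step lies over that range. The finer rule puts the reaction energy with zero-point energy of a further step of the class at its electronic reaction energy plus 4.1 kcal/mol, margin 0.9 kcal/mol, as far as that range reaches from the median; the two margins come from how far the corrections scatter; the error of the level itself is in neither.

On this step the coarser rule gives -55.5 kcal/mol against -54.9 kcal/mol computed: 0.6 kcal/mol apart, inside the coarser rule's margin of 1.1 kcal/mol. With the class's median instead, -60.0 kcal/mol plus 4.1 kcal/mol makes -55.9 kcal/mol, 1.0 kcal/mol away from the computed -54.9 kcal/mol, outside the class's margin of 0.9 kcal/mol; on this step the rule by the count of molecules is the closer of the two.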